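`Clc1cccc([C:1](/[CH:5]=[CH:7]\[CH:6]=[CH2:3])=[CH2:2])c1`

The one new bond to make is C3-C2, and it joins the two methylene ends of the chain. No bond breaks outright. C1-C2, C3-C6 and C7-C5 each drop to a single bond. C5-C1 and C6-C7 each rise to a double bond. Every hydrogen stays on its own carbon, and no bond of the benzene ring or to chlorine changes.

The starting material is `C=C/C=C\C(=C)c1cccc(Cl)c1`, which with its reacting atoms labelled reads `Clc1cccc([C:1](/[CH:5]=[CH:7]\[CH:6]=[CH2:3])=[CH2:2])c1`. It is an open chain of six carbons with three double bonds, running C2, C1, C5, C7, C6, C3. C2 and C3 are the two methylene ends. C5, C7 and C6 each carry one hydrogen. The middle double bond, C7-C5, is drawn cis, with C1 and C6 on the same side of it. The only substituent on the chain sits on C1, the carbon next to the C2 end: a benzene ring with a chlorine meta to the point of attachment. C3, at the far end of the chain, has no substituent.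

The product is `Clc1cccc([C:1]2=[CH:5][CH:7]=[CH:6][CH2:3][CH2:2]2)c1`, a six-membered carbocycle with two double bonds, and the chlorinated benzene ring hangs off it as its single substituent. Going round the new ring, the atoms are C1, C5, C7, C6, C3 and C2. C3 and C2 are now neighbouring methylene groups in the ring. The aryl group stays on C1, which is now a ring carbon with C5 and C2 as its neighbours in the ring. The chlorine keeps its meta position on the benzene ring.

As drawn, this reaction is a 6 pi electrocyclic ring closure; a card of that class is counted over 39 such reactions that we have computed ourselves, each with a path that joins its two ends; all of them start from a 2-substituted hexatriene. At ωB97M-V/def2-TZVP//B3LYP-D3(BJ)/def2-SVP in the gas phase, all energies are electronic; a barrier counts from the minimum at the reactant end of the path. The card's median barrier is 22.8 kcal/mol, and eight of ten of its barriers lie between 21.2 kcal/mol and 24.1 kcal/mol. As an estimate for a member left out, the median of the others has a mean absolute error of 1.0 kcal/mol; for 90% of the members it lies within two kcal/mol. For this reaction the estimate, the median of the other members, is 22.8 kcal/mol. Computed for this reaction itself, the barrier is 23.2 kcal/mol. That lies inside the span of the card's middle eight tenths. The estimate is 0.4 kcal/mol too low; this miss is smaller than the card's mean error, 1.0 kcal/mol. At the saddle point, for C3-C2 the card's middle eight tenths run from 2.27 Å to 2.29 Å, the card's estimate is 2.28 Å, the calculated length 2.27 Å. The saddle point is central, judged by how far the bond changes have come.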